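`[CH:6]#[N+:8][O-:4].C/[CH:5]=[N:9]/c1ccccc1>>C[C@@H:5]1[O:4][N:8]=[CH:6][N:9]1c1ccccc1`

`C=C[C:6]#[N+:8][O-:4].C/[CH:5]=[N:9]/c1ccccc1>>C=C[C:6]1=[N:8][O:4][C@@H:5](C)[N:9]1c1ccccc1`

Each of the two reactions drawn here, read from left to right, is a 1,3-dipolar cycloaddition of a nitrile oxide to an imine.

What stays the same in both reactions is the imine and the set of atoms that react. The imine carries a methyl group on its carbon C5 and a phenyl group on its nitrogen N9, and these two atoms are joined by a double bond. The other molecule is a nitrile oxide, in which C6 is triply bonded to N8; N8 has a formal positive charge and is bonded to O4, which has a formal negative charge. In the hydrogen member and the vinyl member alike, two bonds form: C6-N9 joins the nitrile oxide carbon to the imine nitrogen, and O4-C5 joins the oxygen to the imine carbon. No bond breaks as drawn. N9-C5 drops to a single bond, and C6-N8 is drawn as a double bond in the product. The one group that is changed stands on C6: the hydrogen member has a hydrogen atom there, the vinyl member a vinyl group. The varied group therefore sits directly on a reacting atom, one that gains a bond. Each product is a neutral ring of five atoms, running C5, O4, N8, C6, N9. In it, C5 is a stereocentre bearing the methyl group and a hydrogen atom, N9 bears the phenyl group, and C6 keeps the group of its member.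

For either member a barrier is the height above the separated molecules; each structure is the one optimised in the gas phase, and the solvent model is laid on it by a single point; no lower barrier is named where the two lie within 1.0 kcal/mol; electronic energy and the level B3LYP-D3(BJ)/def2-SVP hold for every barrier here.

In the gas phase one finds a barrier of 8.0 kcal/mol for the hydrogen member and of 3.9 kcal/mol for the vinyl member, a gap of 4.1 kcal/mol with the vinyl member as the lower.

In a conductor-like polarizable continuum model of acetonitrile, the hydrogen member has a barrier of 10.4 kcal/mol and the vinyl member one of 6.3 kcal/mol, a gap of 4.1 kcal/mol with the vinyl member as the lower.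

With the change of medium the hydrogen member's barrier moves by +2.4 kcal/mol and the vinyl member's by +2.4 kcal/mol: taken as the vinyl member's barrier less the hydrogen member's, the gap is -4.1 kcal/mol before the change and after, no move to the tenth.

With 67 pairs of 59 reactions of this class counted, a barrier's move has a median size of 2.5 kcal/mol, a gap's move one of 0.4 kcal/mol, and eight of ten gaps move by no more than 1.6 kcal/mol; of the 56 pairs whose gap is called in the gas phase, the order is kept in the conductor-like model of acetonitrile by 51, turned round by none and too close to call for 5; this pair is one of those counted.

Should a further pair of this class come up, carry the gap over from the gas phase to the conductor-like model of acetonitrile unchanged and allow 1.6 kcal/mol, which covers eight cases of ten; against a gap's 0.4 kcal/mol, a barrier's own median move is 2.5 kcal/mol: twice as much or more; how true the continuum model is lies outside these numbers.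

This pair's own move of the gap, 0.0 kcal/mol, lies within the 1.6 kcal/mol of eight in ten; the pair's order holds: the vinyl member has the lower barrier in the gas phase and in the conductor-like model of acetonitrile.

How often such an estimate holds was counted on some computed cases of the class; for further cases it may hold less often.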